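Look at what hangs on the reacting atoms in `C/[CH:2]=[CH:4]/[CH-:7][N+:9](C1CCC1)=[CH2:3]>>C[C@H:2]1[CH2:3][N:9](C2CCC2)[CH:7]=[CH:4]1`. C2 carries a methyl group and one hydrogen, and it is doubly bonded to C4. C3 is a methylene end, doubly bonded to N9, and N9 carries a cyclobutyl ring and the formal positive charge. C7, next to N9, carries one hydrogen and the formal negative charge, and it links N9 to C4, which also carries one hydrogen.

The step drawn here, read from left to right, is a 1,5-electrocyclisation of a C-vinyl azomethine ylide.

The reactant is an open chain, a run of five atoms from C2 through C4, C7 and N9 to C3. The product is a neutral five-membered ring made of N9 and four carbons. The new bond is C3-C2, which joins the two ends of that run and closes the ring. No pair of atoms bonded in the reactant comes apart. C4-C2 drops to a single bond, N9-C3 drops to a single bond, and C7-C4 rises to a double bond. On the product side, C2 is a ring carbon with its methyl group and one hydrogen, drawn with one defined configuration. C3 is a ring methylene between C2 and N9, and N9 is bonded directly to C7, one end of the new ring double bond.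

The geometries come from B3LYP-D3(BJ)/def2-SVP and stay the same at both levels; by reaction energy is meant the difference between the reactant and the product, each at its lowest located minimum; all energies are electronic energies in the gas phase. At M06-2X/def2-TZVP this step's reaction energy is -40.0 kcal/mol; at ωB97M-V/def2-TZVP it is -44.5 kcal/mol: a shift of -4.5 kcal/mol. Over 169 counted steps of this class, the shift has a median of -3.5 kcal/mol, eight of ten from -4.4 kcal/mol to -2.1 kcal/mol; this step is among those counted and lies under that span. For a further step in this class, the reaction energy at ωB97M-V/def2-TZVP is estimated as the one at M06-2X/def2-TZVP less 3.5 kcal/mol; 1.4 kcal/mol is the margin (how far that span reaches from its median); what the margin covers is the shift's spread among the counted steps, not the error of either level. Applied to this step, the rule turns -40.0 kcal/mol into -43.5 kcal/mol (less 3.5 kcal/mol), against -44.5 kcal/mol at ωB97M-V/def2-TZVP, a gap of 1.0 kcal/mol, inside the margin; without the median shift the two values lie 4.5 kcal/mol apart; a step beyond the span's end nearer the median can still lie inside the margin, which is the span's longer side.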